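Problem. For the step `C[CH:2](C)[N@H+:1](CO)[O-:3]>>C[CH:2](C)[O:3][NH:1]CO`, how high is the barrier, and where between reactant and product does the transition state stand? The convention of the answer is this: unless something else is named, an energy here is an electronic energy at B3LYP-D3/TZVP in the gas phase, and a barrier is counted from the reactant as the data set optimised it on its own. The RGD1 data set reports no path followed from this saddle point at a DFT level; it assigned the saddle point to this reaction with a trained classifier; the energies, at B3LYP-D3/TZVP, are the set's own, and the bond orders and charges are ours, at B3LYP-D3(BJ)/def2-SVP on the set's geometries. The data set lists this step in the opposite direction: the side told here as the reactant is the one that it lists as the product, and the barrier told here is counted from the data set's own energies of the saddle point and of that side.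

Solution. Begin with the drawn structures. In the reactant `C[CH:2](C)[N@@H+:1]([O-:3])CO` the nitrogen N1 bears four substituents: the isopropyl carbon C2, a hydroxymethyl group, a hydrogen and the oxygen O3. N1 carries a formal positive charge and O3 a formal negative one. In the product `C[CH:2](C)[O:3][NH:1]CO` both formal charges are gone, the isopropyl group sits on O3, and N1 keeps its hydrogen, its hydroxymethyl group and its bond to O3. Two bonds change between the two pictures. C2-N1 breaks. C2-O3 forms. The bond between N1 and O3 is drawn single on both sides, so C2, N1 and O3 make up a ring of three atoms at the saddle point. The isopropyl group changes its neighbour within one molecule, and the product side is again one molecule.

The geometry of that ring is the question to take up next. The forecaster pictured C2 as a bridge between N1 and O3, with both contacts expected to be stretched beyond ordinary single bonds. It reasoned that a secondary carbon with two methyl groups should tolerate partial positive charge as it loosens from nitrogen. The bridge was expected to be close to symmetric, and the breaking contact should be somewhat the longer of the two. The calculation gives 1.96 Å for C2-N1 and 2.04 Å for C2-O3 at the transition state. The guess that the breaking contact would be the longer of the two did not hold. On the breaking bond: the forecast of 2.05 Å for C2-N1 is 0.09 Å longer than the calculated value and counts as a hit. On the forming bond: the forecast of 2.00 Å for C2-O3 is 0.04 Å shorter than the calculated value and counts as a hit.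

How far has each bond changed in this picture? A word on terms is needed here: by bond order is meant the Wiberg bond order in the IAO basis, by charge the IAO charge, at B3LYP-D3(BJ)/def2-SVP on the data set's geometries. The saddle point shows a C2-N1 bond order of 0.38 at the transition state and a C2-O3 bond order of 0.31. On how far each has come: C2-N1 has made 59% of its change in bond order, and C2-O3 has made 30% of its change in bond order. At the transition state, C2-O3 is less advanced than C2-N1. For the pair, on average the two forming and breaking bonds stand at 44% of their change in bond order at the transition state. This answers the question of position: the transition state is central. The charges of the three ring atoms come out as 0.17 e on C2 at the transition state, -0.16 e on N1 and -0.63 e on O3.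

Now the height of the barrier. The forecaster argued that a shift of a carbon between two directly bonded atoms should be electronically disfavoured, since the carbon would have to straddle two close neighbours while it changes its bonding. It thought that the secondary migrating carbon, the cationic nitrogen and the anionic oxygen would each make the shift easier. The forecaster expected a neutral product with a new carbon-oxygen bond to be the better side in energy, and it concluded that the bridging geometry should nevertheless keep the climb demanding. For this step the calculation gives a barrier in electronic energy at B3LYP-D3/TZVP in the gas phase (above the reactant as the data set optimised it on its own) that comes to 58.7 kcal/mol. On the barrier height: the blind forecast of 35.0 kcal/mol for the barrier in electronic energy at B3LYP-D3/TZVP in the gas phase (above the reactant as the data set optimised it on its own) lies 23.7 kcal/mol under the calculated value.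

The energy balance of the two sides completes the solution. The calculation gives a -12.4 kcal/mol reaction energy in electronic energy at B3LYP-D3/TZVP in the gas phase (between the molecules of the two sides, each as the data set optimised it on its own). For the way back it gives a 71.1 kcal/mol reverse barrier in electronic energy at B3LYP-D3/TZVP in the gas phase (above the product as the data set optimised it on its own).

The answer: a barrier of 58.7 kcal/mol in electronic energy at B3LYP-D3/TZVP in the gas phase (above the reactant as the data set optimised it on its own); a central transition state.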